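`O=[N+]([O-])c1ccc[c:8](=[O:3])[nH:7]1.[OH2:5]`

We start with what is drawn. The ring has six atoms, one of them the nitrogen N7, and N7 carries the hydrogen H7. Its neighbour C8 carries O3 as a carbonyl oxygen. On the other side of N7, the ring carbon bears a nitro group. Beside this molecule stands a second one, O5 with H5 on it. Let us write the whole thing out: `O=[N+]([O-])c1ccc[c:8](=[O:3])[nH:7]1.[OH2:5]>>O=[N+]([O-])c1ccc[c:8]([OH:3])[n:7]1.[OH2:5]`

As drawn, from left to right, this step is a tautomerisation by a 1,3-proton shift over one relay molecule.

Reading the drawing atom by atom, two bonds form, H7-O5 and O3-H5, and two break, H7-N7 and O5-H5. C8-O3 drops to a single bond. So the ring hands H7 to O5, O5 hands H5 to O3, and the ring ends up with a bare N7 and a hydrogen on O3.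

Now, what do we mean when we say "the barrier" of this step? There is one saddle point, yet any figure for it rests on choices. How high is it above the separated molecules? How far does that figure move when we change the method on the same structures? And how far does it move with the continuum around them?

Let us fix our terms: unless something else is named, an energy here is an electronic energy at ωB97M-V/def2-TZVP on geometries from B3LYP-D3(BJ)/ma-def2-SVP (with p functions on hydrogen) in a conductor-like polarizable continuum model of water and a barrier is counted from the separated molecules; the geometries were optimised in that medium too. With that settled, the saddle point of this step gives a barrier of 7.3 kcal/mol at ωB97M-V/def2-TZVP//B3LYP-D3(BJ)/ma-def2-SVP (with p functions on hydrogen) in a conductor-like polarizable continuum model of water, in electronic energy, above the separated molecules.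

Next we keep the structures and change only the method, writing the results in one column on the board. Side by side, the barrier in electronic energy above the separated molecules in a conductor-like polarizable continuum model of water, always with the saddle point and the minima on both sides as optimised at B3LYP-D3(BJ)/ma-def2-SVP (with p functions on hydrogen), comes to 6.4 kcal/mol at B3LYP-D3(BJ)/ma-def2-SVP (with p functions on hydrogen), 7.3 kcal/mol at B3LYP-D3(BJ)/def2-TZVP, 5.0 kcal/mol at PBE0-D3(BJ)/def2-TZVP, 9.4 kcal/mol at ωB97X-D/def2-TZVP and 7.3 kcal/mol at ωB97M-V/def2-TZVP.

Last comes the surrounding continuum, taken one medium at a time on unchanged structures. Going from the gas phase to a conductor-like polarizable continuum model of dichloromethane at B3LYP-D3(BJ)/ma-def2-SVP (with p functions on hydrogen), both on the geometries optimised in a conductor-like polarizable continuum model of water, in electronic energy, raises the barrier, counted from the separated molecules, by 6.0 kcal/mol. We wipe that line and write the next one beneath it. Going from the gas phase to a conductor-like polarizable continuum model of acetonitrile at B3LYP-D3(BJ)/ma-def2-SVP (with p functions on hydrogen), both on the geometries optimised in a conductor-like polarizable continuum model of water, in electronic energy, raises the barrier, counted from the separated molecules, by 6.7 kcal/mol. One more line completes the set. Going from the gas phase to a conductor-like polarizable continuum model of water at B3LYP-D3(BJ)/ma-def2-SVP (with p functions on hydrogen), both on the geometries optimised in a conductor-like polarizable continuum model of water, in electronic energy, raises the barrier, counted from the separated molecules, by 6.8 kcal/mol.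

Where does the step lead? The step shows a -2.6 kcal/mol reaction energy at ωB97M-V/def2-TZVP//B3LYP-D3(BJ)/ma-def2-SVP (with p functions on hydrogen) in a conductor-like polarizable continuum model of water, in electronic energy, between the minima at the two ends of the path. The path gives a -0.4 kcal/mol reaction energy at B3LYP-D3(BJ)/ma-def2-SVP (with p functions on hydrogen) in a conductor-like polarizable continuum model of water, in electronic energy, between the minima at the two ends of the path.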